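Question: for the rearrangement `[H]/[N:7]=[N:3]/[C:9](N)([NH:8]C)[NH:1]C>>C/[N:8]=[C:9](\N)[N:3]([NH2:7])[NH:1]C`, state what happens in the step and how high its barrier comes out at each of the levels applied to it.

Answer. The reactant `[H]/[N:7]=[N:3]/[C:9](N)([NH:8]C)[NH:1]C` is built around C9, a carbon with four single bonds, every one of them to a nitrogen. One of these nitrogens is an unlabelled amino group that takes no part. Two are methylamino groups: N8, which carries a methyl group and the hydrogen H8, and N1, which carries a methyl group and a hydrogen of its own. The fourth is N3, the inner atom of a diazene unit; N3 is doubly bonded to N7, and N7 bears one hydrogen.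

In the product `C/[N:8]=[C:9](\N)[N:3]([NH2:7])[NH:1]C` the atoms are joined differently. The former H8 sits on N7, so N8-H8 breaks and N7-H8 forms. The methylamino nitrogen N1 has left the carbon and is attached to N3, so N1-C9 breaks and N3-N1 forms. C9-N8 rises to a double bond, and N3-N7 drops to a single bond. N3 stays on C9 throughout and ends with three single bonds, to C9, N7 and N1. Two bonds form and two break in the same step, one of them a shift of a nitrogen group from carbon to the neighbouring nitrogen, the other a hydrogen transfer between two nitrogens. At the saddle point the reacting atoms form a ring of six atoms.

What is open is the height of the barrier. How much energy does this saddle point demand, and how far does the number differ from level to level? The convention comes next: the level is B3LYP-D3(BJ)/def2-SVP in the gas phase and the energies are given in electronic energy, unless something else is named; a barrier is counted from the minimum at the reactant end of the path. The saddle point and the minima on both sides of it were optimised once, and every other level is a single point on those structures.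

For the climb from the reactant minimum, the barrier in electronic energy above the minimum at the reactant end of the path in the gas phase, always with the saddle point and the minima on both sides as optimised at B3LYP-D3(BJ)/def2-SVP, comes to 48.5 kcal/mol at B3LYP-D3(BJ)/def2-SVP, 48.1 kcal/mol at B3LYP/def2-SVP, 57.8 kcal/mol at M06-2X/def2-TZVP and 57.6 kcal/mol at ωB97M-V/def2-TZVP.

The other end of the path is the next matter. The step has a reaction energy of 5.1 kcal/mol in electronic energy between the minima at the two ends of the path at B3LYP-D3(BJ)/def2-SVP in the gas phase. Leaving out the dispersion term, the calculation finds a reaction energy of 4.1 kcal/mol in electronic energy between the minima at the two ends of the path at B3LYP/def2-SVP//B3LYP-D3(BJ)/def2-SVP in the gas phase. Next comes a reaction energy of 7.5 kcal/mol in electronic energy between the minima at the two ends of the path at M06-2X/def2-TZVP//B3LYP-D3(BJ)/def2-SVP in the gas phase. The remaining level yields a reaction energy of 8.6 kcal/mol in electronic energy between the minima at the two ends of the path at ωB97M-V/def2-TZVP//B3LYP-D3(BJ)/def2-SVP in the gas phase.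

Now the shifts of the barrier, in the same order of levels. Set against B3LYP-D3(BJ)/def2-SVP, B3LYP/def2-SVP//B3LYP-D3(BJ)/def2-SVP moves the barrier, counted from the minimum at the reactant end of the path, by 0.4 kcal/mol, which counts as about the same, both in electronic energy in the gas phase. Set against B3LYP-D3(BJ)/def2-SVP, M06-2X/def2-TZVP//B3LYP-D3(BJ)/def2-SVP raises the barrier, counted from the minimum at the reactant end of the path, by 9.2 kcal/mol, both in electronic energy in the gas phase. Set against B3LYP-D3(BJ)/def2-SVP, ωB97M-V/def2-TZVP//B3LYP-D3(BJ)/def2-SVP raises the barrier, counted from the minimum at the reactant end of the path, by 9.0 kcal/mol, both in electronic energy in the gas phase.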